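`C/[CH:7]=[CH:3]/[CH-:8][N+:1](c1ccc(C#N)cc1)=[CH2:9]>>C[C@H:7]1[CH2:9][N:1](c2ccc(C#N)cc2)[CH:8]=[CH:3]1`

`COc1cccc([N+:1](=[CH2:9])[CH-:8]/[CH:3]=[CH:7]/C)c1>>COc1cccc([N:1]2[CH2:9][C@H:7](C)[CH:3]=[CH:8]2)c1`

The two reactions shown share their class: either one, taken from left to right as drawn, is a 1,5-electrocyclisation of a C-vinyl azomethine ylide.

The single change between the two structures is the aryl group on N1: a 4-cyanophenyl group in the 4-cyanophenyl member, a 3-methoxyphenyl group in the 3-methoxyphenyl member. On the left-hand side of each reaction stands an open chain running C9, N1, C8, C3, C7, with a methyl group on C7. N1 bears a formal positive charge and C8 a formal negative charge, and N1-C9 and C3-C7 are drawn as double bonds. On the right-hand side stands a neutral ring. That ring has five members: one nitrogen and four carbons. In both reactions, C9-C7 forms as the one new bond and closes the ring. N1-C9 drops to a single bond, C3-C7 drops to a single bond, and C8-C3 rises to a double bond. No pair of atoms bonded on the left-hand side is parted on the right-hand side. C7 is a stereocentre on the right-hand side. The aryl group stands directly on N1 on both sides, and N1 is an atom whose bonds change. In the 4-cyanophenyl member the cyano group stands para to the aryl carbon bonded to N1; in the 3-methoxyphenyl member the methoxy group stands meta to that carbon. Each of these two groups lies further off, on the aryl ring.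

Either member's reaction energy is a difference between the reactant and the product, each at its lowest located minimum: right-hand side less left-hand side; structures are not part of the comparison: reactants and products are the gas-phase ones in both media; which member has the lower, that is the more negative, reaction energy is said only for differences above 1.0 kcal/mol; only the medium changes; the reaction energies stay electronic and at B3LYP-D3(BJ)/def2-SVP. The 4-cyanophenyl member has a reaction energy of -45.1 kcal/mol in the gas phase, the 3-methoxyphenyl member one of -41.5 kcal/mol: the 4-cyanophenyl member is lower in reaction energy by 3.6 kcal/mol. In a conductor-like polarizable continuum model of toluene, -45.8 kcal/mol is computed as the reaction energy of the 4-cyanophenyl member, -41.7 kcal/mol as that of the 3-methoxyphenyl member, so that the 4-cyanophenyl member lies 4.1 kcal/mol lower. Subtracting the 4-cyanophenyl member's reaction energy from the 3-methoxyphenyl member's gives the energy of a formal exchange: the 3-methoxyphenyl member's reaction forwards, the 4-cyanophenyl member's backwards. The step from the gas phase to the conductor-like model of toluene changes the reaction energy of the 4-cyanophenyl member by -0.7 kcal/mol and that of the 3-methoxyphenyl member by -0.2 kcal/mol: the difference goes from +3.6 kcal/mol to +4.1 kcal/mol, a change of 0.5 kcal/mol. From 112 reactions of this class 154 pairs were formed and counted: the median sizes are 0.8 kcal/mol for the shift of a reaction energy and 0.4 kcal/mol for the change of a difference; in eight pairs out of ten the change stays at 0.7 kcal/mol or less; ranking is possible in the gas phase for 132 pairs: in the conductor-like model of toluene the ranking comes out the same in 125, opposite in none, too close to call in 7; the pairs counted for the class include this pair. If a pair is a new one of this class, the difference in the gas phase serves as the estimate in the conductor-like model of toluene, to within 0.7 kcal/mol eight times out of ten; the lower member stays the lower in 125 of 132 pairs that can be ranked; for a single reaction energy the median shift is 0.8 kcal/mol: at least twice a difference's 0.4 kcal/mol; agreement between the two settings is counted; the accuracy of the continuum model is a separate matter. The rule, applied to this pair, misses by 0.5 kcal/mol, within the 0.7 kcal/mol allowed; the 4-cyanophenyl member stays the lower member, in the gas phase and in the conductor-like model of toluene.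

How often such an estimate holds was counted on some computed cases of the class; for further cases it may hold less often.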